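`c1cncc([CH2:9][C:1](=[O:5])[N-:6][Cl:3])c1`

What sits on the reacting atoms? C1 is a carbonyl carbon with a double bond to O5, and it has two further neighbours. One is the methylene carbon C9, which joins it to a pyridine ring. The other is N6, which carries the formal negative charge and the chlorine atom Cl3. In the ring, one further carbon separates the carbon bearing C9 from the ring nitrogen. The reaction as drawn is `c1cncc([CH2:9][C:1](=[O:5])[N-:6][Cl:3])c1>>c1cncc([CH2:9][N:6]=[C:1]=[O:5])c1.[Cl-:3]`.

Which bonds change? C9-N6 forms, while C9-C1 and N6-Cl3 break. C9 thus moves from C1 to N6, and Cl3 leaves as chloride. C1-N6 rises to a double bond, so the product has N6 between C9 and C1, and C1 between N6 and O5.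

The step drawn here, read from left to right, is a Hofmann rearrangement of an N-haloamide anion to an isocyanate and a halide ion.

What would one expect from these structures alone? The forecaster pictured one saddle point with C9 between C1 and N6. It reasoned that a methylene would migrate less readily than an aryl group. It thought that the charge on nitrogen would lower the cost of breaking the nitrogen-chlorine bond. The forecaster inferred a barrier from these two effects. For the overall energy, the forecaster reasoned that the strong double bonds of the isocyanate should more than repay the loss of the weak nitrogen-chlorine bond. It also expected the surrounding medium to stabilise the chloride ion. The products should then lie below the reactant.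

How high is the saddle point? What follows is electronic energy at ωB97M-V/def2-TZVP on geometries from B3LYP-D3(BJ)/ma-def2-SVP (with p functions on hydrogen) in a conductor-like polarizable continuum model of water wherever nothing else is named, with each barrier counted from the reactant at its lowest located minimum; the geometries were optimised in that medium too. For this step the calculation gives a barrier of 22.1 kcal/mol in electronic energy above the reactant at its lowest located minimum at ωB97M-V/def2-TZVP//B3LYP-D3(BJ)/ma-def2-SVP (with p functions on hydrogen) in a conductor-like polarizable continuum model of water. The blind forecast of 22.0 kcal/mol for the barrier in electronic energy above the reactant at its lowest located minimum at ωB97M-V/def2-TZVP//B3LYP-D3(BJ)/ma-def2-SVP (with p functions on hydrogen) in a conductor-like polarizable continuum model of water was 0.1 kcal/mol too low, which counts as a hit.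

From where else can the climb be counted? The minimum at the reactant end of the path is a starting point of its own. From that minimum the step has a barrier of 22.1 kcal/mol in electronic energy above the minimum at the reactant end of the path at ωB97M-V/def2-TZVP//B3LYP-D3(BJ)/ma-def2-SVP (with p functions on hydrogen) in a conductor-like polarizable continuum model of water.

What do other levels of theory give for the same structures? With the saddle point and the minima on both sides kept as optimised at B3LYP-D3(BJ)/ma-def2-SVP (with p functions on hydrogen), the barrier in electronic energy above the reactant at its lowest located minimum in a conductor-like polarizable continuum model of water comes to 14.6 kcal/mol at B3LYP-D3(BJ)/ma-def2-SVP (with p functions on hydrogen), 15.9 kcal/mol at B3LYP-D3(BJ)/def2-TZVP, 20.1 kcal/mol at PBE0-D3(BJ)/def2-TZVP and 22.1 kcal/mol at ωB97M-V/def2-TZVP.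

Where does the step lead? The path ends with a -36.1 kcal/mol reaction energy in electronic energy between the minima at the two ends of the path at ωB97M-V/def2-TZVP//B3LYP-D3(BJ)/ma-def2-SVP (with p functions on hydrogen) in a conductor-like polarizable continuum model of water. The same minima also give a -43.0 kcal/mol reaction energy in electronic energy between the minima at the two ends of the path at B3LYP-D3(BJ)/ma-def2-SVP (with p functions on hydrogen) in a conductor-like polarizable continuum model of water. The separated species give a -32.1 kcal/mol reaction energy in electronic energy between the separate, relaxed molecules of the two sides at ωB97M-V/def2-TZVP//B3LYP-D3(BJ)/ma-def2-SVP (with p functions on hydrogen) in a conductor-like polarizable continuum model of water. The blind forecast of -40.0 kcal/mol for the reaction energy in electronic energy between the separate, relaxed molecules of the two sides at ωB97M-V/def2-TZVP//B3LYP-D3(BJ)/ma-def2-SVP (with p functions on hydrogen) in a conductor-like polarizable continuum model of water was 7.9 kcal/mol too low.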